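`C[CH:7]1C([C:4](N)=[O:2])[CH:3]1[NH2:6]`

An amino group sits on C3 of this cyclopropane, a methyl group on C7 and an amide group on the third ring carbon, which carries no label: `C[CH:7]1C([C:4](N)=[O:2])[CH:3]1[NH2:6]>>[H]/[N:6]=[CH:3]/C1[C:4](N)([OH:2])[CH:7]1C`. The steps classed with this one are steps that start from one molecule, taken from a public data set and computed anew; they share one pattern of bonds with it: a carbon-carbon bond forms, a hydrogen-oxygen bond forms, a carbon-carbon bond breaks, a hydrogen-nitrogen bond breaks, a carbon-nitrogen single bond becomes a double bond and a carbon-oxygen double bond becomes a single bond. Of a structure only the changing bonds, and which of them have an atom in common, decide on membership; 10 non-hydrogen atoms is the largest member's size.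

Start with the atoms that take part. N6 is the nitrogen of the amino group, and H6 is one of its two hydrogens. C4 is the carbonyl carbon of the amide group, O2 is its oxygen, and C4 also carries the amide nitrogen. C3 and C7 each carry one hydrogen and are joined by a ring bond. In this step C3-C7 breaks and C7-C4 forms. N6-H6 breaks and O2-H6 forms, which carries H6 from the nitrogen to the amide oxygen. C3-N6 rises to a double bond and C4-O2 drops to a single bond. At the saddle point the reacting atoms form a ring of six atoms. The product has a new cyclopropane, made up of C4, C7 and the unlabelled carbon. C3 now stands outside that ring as an imine carbon, with N6 bearing one hydrogen. C4 bears a hydroxyl group and an amino group.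

Gas phase, electronic energies, barriers from the minimum at the reactant end of the path; the geometries come from B3LYP-D3(BJ)/def2-SVP. This step's barrier reads 62.4 kcal/mol at M06-2X/def2-TZVP and 62.1 kcal/mol at ωB97M-V/def2-TZVP, a move by -0.3 kcal/mol. For that change the class's median is +0.2 kcal/mol over 60 steps computed alike; eight of ten lie between -0.9 kcal/mol and +2.9 kcal/mol; this step lies inside that span. A small median move, +0.2 kcal/mol: the allowance is what to mind; what carries over to a next step computed alike is the barrier at M06-2X/def2-TZVP plus the class's median, with an allowance of 2.7 kcal/mol, as an estimate of the barrier at ωB97M-V/def2-TZVP: it held in eight of ten or more of these steps. With nothing added this step's barriers at M06-2X/def2-TZVP and at ωB97M-V/def2-TZVP lie 0.3 kcal/mol apart; once the median is added the distance is 0.5 kcal/mol (the sum: 62.6 kcal/mol): within the allowance; here the barrier at M06-2X/def2-TZVP taken as it is lies nearer than the sum. This step belongs to the 60 steps counted.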